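Look at the two ketones you have on the board, `COC[C:4](=[O:8])C(OC)OC` and `COC[C:4](=[O:8])CC(C)C`. Both carry a methoxymethyl group on the carbonyl carbon C4. What differs? Only the second group on C4: dimethoxymethyl in the first ketone, isobutyl in the second. The change therefore sits directly on an atom that gains a bond. The partner in both cases is methanol, `CO`.

Here is the dimethoxymethyl reaction as drawn: `[CH3:5][OH:3].COC[C:4](C(OC)OC)=[O:8]>>[CH2:5]=[O:3].COC[C@H:4](C(OC)OC)[OH:8]`.

What has to happen? H5-C5 breaks and H5-C4 forms. O3-H3 breaks and H3-O8 forms. Methanol ends as formaldehyde, and the ketone ends as an alcohol.

What might the group on C4 do to all this? The forecaster reasoned that H5 would bring negative charge toward C4 while O8 would take on alkoxide character. It argued that a more electrophilic C4 would mean a lower barrier. The forecaster expected the two oxygens of the dimethoxymethyl group to pull electron density out of the carbonyl. It reasoned that the isobutyl group would leave the carbonyl less activated. The forecaster concluded that the dimethoxymethyl member should have the lower barrier. It also guessed a size for the gap between the members.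

Barriers come first: barriers are counted from the separated molecules; unless something else is named they are given in electronic energy, in the gas phase, at ωB97M-V/def2-TZVP//B3LYP-D3(BJ)/def2-SVP. The blind forecast that the dimethoxymethyl member would have the lower barrier holds: the barrier in electronic energy above the separated molecules at ωB97M-V/def2-TZVP//B3LYP-D3(BJ)/def2-SVP in the gas phase for the isobutyl member, 31.3 kcal/mol, is higher than that for the dimethoxymethyl member, 28.8 kcal/mol.

Now the size of that gap. The barrier in electronic energy above the separated molecules at ωB97M-V/def2-TZVP//B3LYP-D3(BJ)/def2-SVP in the gas phase of the dimethoxymethyl member lies 2.5 kcal/mol below that of the isobutyl member. The blind forecast of 3.0 kcal/mol for the gap by which the dimethoxymethyl member would lie below the other, both barriers taken in electronic energy above the separated molecules at ωB97M-V/def2-TZVP//B3LYP-D3(BJ)/def2-SVP in the gas phase, came out 0.5 kcal/mol too large, which counts as a hit.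

What do you find at the two transition states? The bond orders are of Wiberg's kind, in the IAO basis, at B3LYP-D3(BJ)/def2-SVP. Start at C4, the atom that carries the group, and ask about the hydrogen H5. H5-C5 and H5-C4 are about equally far along at the transition state of the dimethoxymethyl member, and H5-C5 and H5-C4 are about equally far along at the transition state of the isobutyl member.

And the other hydrogen, H3, between O3 and O8? At the transition state of the dimethoxymethyl member, H3-O8 and O3-H3 are about equally far along, and at the transition state of the isobutyl member, H3-O8 and O3-H3 are about equally far along.

How do the two hydrogens compare with each other? At the transition state of the dimethoxymethyl member, O3-H3 and H5-C4 are about equally far along.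

Now put the members side by side: the two members are about the same in the H5-C4 distance, the H3-O8 distance, the H5-C5 distance, the O3-H3 distance, the share of its change in bond order that H5-C4 has made, the share of its change in bond order that H3-O8 has made, the share of its change in bond order that H5-C5 has made and the share of its change in bond order that O3-H3 has made, all at the transition state. Where on the path do these points lie? The transition state is central in both members.

Where does the step end? The reaction energy in electronic energy between the separate, relaxed molecules of the two sides at ωB97M-V/def2-TZVP//B3LYP-D3(BJ)/def2-SVP in the gas phase for the dimethoxymethyl member, 1.6 kcal/mol, is lower than that for the isobutyl member, 6.5 kcal/mol.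

One last look at the barriers: the barrier in electronic energy above the separated molecules at B3LYP-D3(BJ)/def2-SVP in the gas phase for the dimethoxymethyl member, 18.2 kcal/mol, is lower than that for the isobutyl member, 22.3 kcal/mol.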